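Bonds in play in `C[C:6](C)=[N:3][CH2:8][NH:9]C>>C[C:6](C)([N:3]=[CH2:8])[NH:9]C`: N9-C6 forms and C8-N9 breaks. C6-N3 drops to a single bond, and C8-N3 rises to a double bond. Reading the drawing again for my own sake: the methylamino group starts on C8 and ends on C6, and C6 carries its two methyl groups on both sides of the arrow. N3 stays bonded to both C6 and C8. At the saddle point the reacting atoms N9, C6, N3 and C8 form a ring of four atoms.

Note to self, keep geometry and energy apart. The saddle point and the minima on both sides were optimised at B3LYP-D3(BJ)/def2-SVP; B3LYP/def2-SVP and M06-2X/def2-TZVP are single points on those structures.

Open questions. How high is the saddle point above the reactant end at each of these levels? Which way does the number shift on going to each single point, and by how much? How far apart do the two ends of the path sit at each level?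

For everything below, unless something else is named, an energy here is an electronic energy at B3LYP-D3(BJ)/def2-SVP in the gas phase, and a barrier is counted from the minimum at the reactant end of the path.

Shifts go down in my notes before barriers, and the level that shares its basis set with the geometry's own comes up front. In electronic energy in the gas phase, the change from B3LYP-D3(BJ)/def2-SVP to B3LYP/def2-SVP//B3LYP-D3(BJ)/def2-SVP raises the barrier, counted from the minimum at the reactant end of the path, by 1.9 kcal/mol. Next comes the remaining single point. In electronic energy in the gas phase, the change from B3LYP-D3(BJ)/def2-SVP to M06-2X/def2-TZVP//B3LYP-D3(BJ)/def2-SVP lowers the barrier, counted from the minimum at the reactant end of the path, by 1.9 kcal/mol.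

Now the barriers themselves, each one to be quoted with its level attached. Keeping the structures of the saddle point and of the minima on both sides as B3LYP-D3(BJ)/def2-SVP gave them, the barrier in electronic energy above the minimum at the reactant end of the path in the gas phase is 59.1 kcal/mol at B3LYP-D3(BJ)/def2-SVP, 61.1 kcal/mol at B3LYP/def2-SVP and 57.3 kcal/mol at M06-2X/def2-TZVP.

Last, the two ends of the path, `CNCN=C(C)C` and `C=NC(C)(C)NC`, in the same order of levels. The optimisation's own level gives a reaction energy of 2.5 kcal/mol in electronic energy between the minima at the two ends of the path at B3LYP-D3(BJ)/def2-SVP in the gas phase. The single point that keeps the basis set gives a reaction energy of 4.1 kcal/mol in electronic energy between the minima at the two ends of the path at B3LYP/def2-SVP//B3LYP-D3(BJ)/def2-SVP in the gas phase. The remaining single point gives a reaction energy of 1.5 kcal/mol in electronic energy between the minima at the two ends of the path at M06-2X/def2-TZVP//B3LYP-D3(BJ)/def2-SVP in the gas phase.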